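`C[N+:7]([B-:9](F)(F)[CH2:2][C:4](c1cccc(C#N)c1)=[CH2:6])=[CH2:3]>>C[N:7]([B:9](F)F)[CH2:3][CH2:6][C:4](c1cccc(C#N)c1)=[CH2:2]`

`CC[C:4](=[CH2:6])[CH2:2][B-:9](F)(F)[N+:7](C)=[CH2:3]>>CC[C:4]([CH2:6][CH2:3][N:7](C)[B:9](F)F)=[CH2:2]`

Taken from left to right as drawn, each of the two reactions is a transfer of the allyl group from boron to the imine carbon within the adduct of an allylborane with an imine, over a ring of six, giving an aminoborane.

The single change between the two structures is the group on C4: a 3-cyanophenyl group in the 3-cyanophenyl member, an ethyl group in the ethyl member. Everything else in the drawing is common to both, so I write it down once. Left-hand side: one molecule, the adduct, with a formal plus on N7 and a formal minus on B9. N7 carries a methyl group and is double-bonded to C3. B9 carries two fluorines and C2. C2 is bonded to C4, and C4 is double-bonded to the methylene end C6. Right-hand side: one neutral molecule, the aminoborane, an open chain with both formal charges gone. New on the right: C6-C3. Gone from the left: C2-B9. Of the bonds present on both sides, N7-C3 drops to a single bond, C6-C4 drops to a single bond, and C4-C2 rises to a double bond. C2 is now the methylene end. The varied group stands directly on C4 on each side, so it sits on an atom whose bonds change, next to C2 and C6. In the 3-cyanophenyl member the cyano group stands further off, at the third ring position counted from the carbon bound to C4.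

The structures of reactants and products were optimised once, in the gas phase, and both media use them; neither the kind of energy nor the level changes: each number is an electronic reaction energy at B3LYP-D3(BJ)/def2-SVP; for both members the reaction energy is taken between the reactant and the product, each at its lowest located minimum, right-hand side less left-hand side; lower means more negative or less positive, and a lower member is named only where the two differ by more than 1.0 kcal/mol.

For the reaction energy in the gas phase the calculation returns -24.0 kcal/mol for the 3-cyanophenyl member and -23.5 kcal/mol for the ethyl member, 0.5 kcal/mol from each other: no lower member is named.

In a conductor-like polarizable continuum model of acetonitrile the 3-cyanophenyl member shows a reaction energy of -18.8 kcal/mol, the ethyl member one of -17.7 kcal/mol; the difference comes to 1.1 kcal/mol, and the lower value belongs to the 3-cyanophenyl member.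

On paper, the ethyl member's reaction forwards and the 3-cyanophenyl member's backwards add up to an exchange, whose energy is the ethyl member's reaction energy less the 3-cyanophenyl member's.

The shifts from the gas phase to the conductor-like model of acetonitrile are +5.2 kcal/mol (the 3-cyanophenyl member) and +5.8 kcal/mol (the ethyl member); with its sign, the difference is +0.5 kcal/mol before and +1.1 kcal/mol after the change, 0.6 kcal/mol apart.

For this class the count runs over 182 pairs, which draw on 134 reactions: the median shift of a reaction energy is 5.5 kcal/mol in size, the median change of a difference 0.6 kcal/mol; eight in ten differences change by 1.2 kcal/mol or less; ranking is possible in the gas phase for 102 pairs: in the conductor-like model of acetonitrile the ranking comes out the same in 86, opposite in none, too close to call in 16; the pairs counted for the class include this pair.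

For one more pair from the class, the difference in the gas phase is kept as the estimate in the conductor-like model of acetonitrile, with 1.2 kcal/mol either way covering eight cases out of ten; of the 102 ranked pairs the ranking survives in 86; a difference changes by 0.6 kcal/mol in the median, a reaction energy on its own shifts by 5.5 kcal/mol: at least twice as much; agreement between the two settings is counted; the accuracy of the continuum model is a separate matter.

For this pair the rule is off by 0.6 kcal/mol, a miss within the 1.2 kcal/mol that covers eight pairs in ten; and a ranking is possible in the conductor-like model of acetonitrile (the 3-cyanophenyl member lower) but not in the gas phase.

How often such an estimate holds was counted on some computed cases of the class; for further cases it may hold less often.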